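`c1ccc([C:9]#[N+:3][CH2-:7])cc1.NC(=O)[CH:6]=[CH2:8]`

Start with what sits where. Acrylamide, `[CH2:8]=[CH:6]C(N)=O`, is the partner in all four reactions: the amide group sits on C6, and its neighbour C8 is a bare methylene end carrying only hydrogens. The other partner is a nitrile ylide. It has a methylene end, C7, on N3, and on the other side of N3 stands C9. The varied group sits on C9, directly on an atom that takes a new bond. As drawn, the four ylides are `[CH2-:7][N+:3]#[C:9]c1ccccc1` with phenyl on C9, `[CH2-:7][N+:3]#[C:9]C` with methyl, `[CH2-:7][N+:3]#[C:9]CC` with ethyl and `[CH:9]#[N+:3][CH2-:7]` with hydrogen. C7 carries two hydrogens in each of them.

The step, drawn for the phenyl member: `c1ccc([C:9]#[N+:3][CH2-:7])cc1.NC(=O)[CH:6]=[CH2:8]>>NC(=O)[C@@H:6]1[CH2:7][N:3]=[C:9](c2ccccc2)[CH2:8]1`. Two bonds form, C9-C8 and C7-C6, C8-C6 drops to a single bond, and N3-C9 drops from a triple to a double bond. All four members share this list of bonds. The product, `NC(=O)[C@@H:6]1[CH2:7][N:3]=[C:9](c2ccccc2)[CH2:8]1` for phenyl, is drawn with a five-membered ring that contains one nitrogen. Reading round that ring: C9 stands between N3 and C8 and keeps its group, C7 stands between N3 and C6, and C6 keeps the amide group. The varied group therefore stands at one new bond and the amide group at the other.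

Grouping by what stands on C9 as drawn: phenyl, methyl and ethyl each put a carbon there, and the hydrogen member puts none. Within the carbon group, methyl and ethyl attach through a saturated carbon, and phenyl attaches through a ring carbon.

What is open? How high is the barrier in each member, and does the group on C9 change it? And which other quantity changes from member to member along with the barrier: the reaction energy, a length at the transition state, a charge? I'll take them one at a time.

Energies now. What follows is electronic energy at ωB97M-V/def2-TZVP on geometries from B3LYP-D3(BJ)/def2-SVP in the gas phase wherever nothing else is named, with each barrier counted from the separated molecules. In rising order of the barrier in electronic energy above the separated molecules at ωB97M-V/def2-TZVP//B3LYP-D3(BJ)/def2-SVP in the gas phase: the ethyl member, -1.2 kcal/mol, and the methyl member, -0.9 kcal/mol, and the phenyl member, -0.6 kcal/mol, about the same; the hydrogen member, 0.8 kcal/mol. Worth writing down for later: a range of 2.0 kcal/mol between the lowest and the highest value of the barrier in electronic energy above the separated molecules at ωB97M-V/def2-TZVP//B3LYP-D3(BJ)/def2-SVP in the gas phase in the series.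

Does the reaction energy change from member to member along with the barrier? In rising order of the reaction energy in electronic energy between the separate, relaxed molecules of the two sides at ωB97M-V/def2-TZVP//B3LYP-D3(BJ)/def2-SVP in the gas phase: the ethyl member, -78.9 kcal/mol, and the methyl member, -78.9 kcal/mol, and the phenyl member, -78.7 kcal/mol, about the same; the hydrogen member, -76.7 kcal/mol.

Now the transition state itself, and a note on conventions for what comes next: charges are IAO charges and bond orders are Wiberg bond orders in the IAO basis, at B3LYP-D3(BJ)/def2-SVP. How far have the new bonds come? The transition state is early in all four members.

Then the two new bonds one at a time, beginning with C9-C8, the bond at the varied group. What length does it have in each member? In rising order of the length of C9-C8 at the transition state: the hydrogen member, 2.31 Å; the ethyl member, 2.35 Å, and the methyl member, 2.35 Å, and the phenyl member, 2.36 Å, about the same.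

Next C7-C6, the bond at the carbon with the amide group. Does its length move from member to member as well? In rising order of the length of C7-C6 at the transition state: the hydrogen member, 2.67 Å; the phenyl member, 2.74 Å, and the methyl member, 2.76 Å, and the ethyl member, 2.77 Å, about the same.

Then the charges, where the members are the contrast. What does C9 carry at the transition state, with a different group on it each time? The calculation places -0.09 e on C9 at the transition state of the hydrogen member and 0.04 e on C9 at the transition state of the phenyl member. Beside those stand 0.07 e on C9 at the transition state of the methyl member and 0.06 e on C9 at the transition state of the ethyl member.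

And the atom across from it, C8, the methylene end of acrylamide? Here the calculation has -0.24 e on C8 at the transition state of the hydrogen member and -0.25 e on C8 at the transition state of the phenyl member. Beside those come -0.25 e on C8 at the transition state of the methyl member and -0.25 e on C8 at the transition state of the ethyl member.

What about C7, the methylene end of the ylide, which sits two atoms away from the varied group? The optimised structures carry -0.23 e on C7 at the transition state of the hydrogen member and -0.24 e on C7 at the transition state of the phenyl member, and beside those stand -0.25 e on C7 at the transition state of the methyl member and -0.25 e on C7 at the transition state of the ethyl member.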